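Two bonds have to be made in `C/[N+:9]([CH2-:5])=[CH:8]\[C:6](C)=O.C[C:2]#[C:3]c1ccoc1>>C[N:9]1[CH2:5][C:2](C)=[C:3](c2ccoc2)[C@H:8]1[C:6](C)=O`: C8-C3 and C5-C2. Nothing is drawn as breaking. As drawn, from left to right, this step is a 1,3-dipolar cycloaddition of an azomethine ylide to an alkyne.

Let us read the two partners off the board, slowly. In the azomethine ylide, N9 carries a methyl group and a formal positive charge. Its neighbour C5 is a methylene end with a formal negative charge. Its other ring-bound neighbour to be, C8, is joined to N9 by a double bond and holds one hydrogen and C6, a carbonyl carbon that also bears a methyl group. In the alkyne, C2 carries a methyl group, and C3 carries a five-membered ring with one oxygen in it.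

Now the drawn product. C5 is bonded to C2 and C8 is bonded to C3, so N9, C5, C2, C3 and C8 make up a new ring. The triple bond C3-C2 of the alkyne appears in that ring as a double bond, with the methyl group still on C2 and the oxygen ring still on C3, and the double bond C8-N9 of the ylide appears as a single bond. The carbonyl group stays on C8, and C8 is drawn as a stereocentre.

We fix our terms now, with the board in front of us. What follows is electronic energy at B3LYP-D3(BJ)/def2-SVP in the gas phase, with each barrier counted from the complex of the two partners, wherever nothing else is named. The bond orders are of Wiberg's kind, in the IAO basis and the charges are IAO charges.

We watch two pairs of atoms along the path: C8 with C3, and C5 with C2. 24% of the way along the stretch of the path in which the bonds change, the electronic energy at B3LYP-D3(BJ)/def2-SVP in the gas phase lies 9.3 kcal/mol above the complex of the two partners; C8-C3 measures 2.68 Å (bond order 0.14), C5-C2 measures 2.27 Å (0.27).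

Where does the transition state lie? 27% of the stretch of the path in which the bonds change lies before the transition state.

How high does it stand? We find a barrier of 9.4 kcal/mol at B3LYP-D3(BJ)/def2-SVP in the gas phase, in electronic energy, above the complex of the two partners. Beside it stands a barrier of 11.6 kcal/mol at ωB97M-V/def2-TZVP//B3LYP-D3(BJ)/def2-SVP in the gas phase, in electronic energy, above the complex of the two partners.

How far have the two forming bonds come there? The two forming bonds have made 23% of their change in bond order at the transition state, on average: by that measure (under 40% early, over 60% late) it is early; where it lies on the way, in per cent of the stretch, is another measure.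

Do C5-C2 and C8-C3 change together, or one after the other? Along the path C5-C2 changes before C8-C3.

At what point of the stretch does each of them reach its midpoint? C5-C2 is half changed at 37% of the stretch of the path in which the bonds change, and C8-C3 is half changed at 62% of that stretch.

The path runs in one stage.

We go back to the same two pairs of atoms, C8 with C3 and C5 with C2. 100% of the way along the stretch of the path in which the bonds change, the electronic energy at B3LYP-D3(BJ)/def2-SVP in the gas phase lies 39.5 kcal/mol below the complex of the two partners; C8-C3 measures 1.61 Å (bond order 0.91), C5-C2 measures 1.53 Å (0.98).

The path goes on beyond the point at 100% of that stretch: the energy there is still 17.5 kcal/mol above the minimum at the product end of the path. For the step as drawn, the calculation gives a reaction energy of -57.0 kcal/mol at B3LYP-D3(BJ)/def2-SVP in the gas phase, in electronic energy, between the minima at the two ends of the path.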